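Start with what is drawn, and let us see what sits around the atoms that react. The reactant is `C[C:4](C)([O:3]N)[C:1](O)=[O:5]`. C4 is a quaternary carbon: it carries two methyl groups, the oxygen O3 and the carboxyl carbon C1. O3 in turn carries an amino group. C1 bears a hydroxyl group and the carbonyl oxygen O5. Now look at the product, `C[C:4]1(C)[O:5][C:1]1(O)[O:3]N`. There you find a three-membered ring made of C4, O5 and C1, and the aminooxy group has moved from one carbon to its neighbour.

Which bonds does that take? C1-O3 forms and C4-O5 forms. C4-O3 breaks. C1-O5, drawn double in the reactant, drops to a single bond. The reacting atoms C1, O3, C4 and O5 make a ring of four atoms at the transition state.

What would you say from the structures alone? A forecaster who saw nothing else reasoned like this. The forecaster pictured O5 as an internal nucleophile that would push the aminooxy group off C4. It reasoned that the aminooxy group should leave poorly from a neutral molecule. It thought that O5 would be a weak nucleophile, and that closing so small a ring would cost extra. The barrier was therefore expected to be very tall. The forecaster judged that the product should lie well above the reactant, so the transition state was expected to be late and to look like the product. On the sequence, the forecaster expected the exchange at C4 to fill the opening part of the path. O3 would only then swing over and bond to C1, so C4-O3 was expected to change before C1-O3. The forecaster concluded that the path would run in two stages through its one transition state.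

Now follow the path itself. Two conventions come beforehand. For the energies, what follows is electronic energy at B3LYP-D3(BJ)/def2-SVP in the gas phase wherever nothing else is named, with each barrier counted from the minimum at the reactant end of the path. For the bonds, by bond order is meant the Wiberg bond order in the IAO basis, by charge the IAO charge.

Where is the top, and where do the three bonds stand there? Keep your eye on O3, which sits between its old carbon and its new one: at 65% of the stretch of the path in which the bonds change the electronic energy at B3LYP-D3(BJ)/def2-SVP in the gas phase is 67.2 kcal/mol above the minimum at the reactant end of the path, with C1-O3 at 1.55 Å (bond order 0.67), C4-O5 at 2.22 Å (0.28), C4-O3 at 2.30 Å (0.21). The forecast that O3 would bond to C1 only after the exchange at C4 does not hold: here C1-O3 is well ahead of C4-O5. As a barrier, the calculation gives a barrier in electronic energy above the minimum at the reactant end of the path at B3LYP-D3(BJ)/def2-SVP in the gas phase that comes to 67.2 kcal/mol. With the second functional on the same geometry you get a barrier in electronic energy above the minimum at the reactant end of the path at ωB97M-V/def2-TZVP//B3LYP-D3(BJ)/def2-SVP in the gas phase that comes to 71.3 kcal/mol. On the height, then: the blind forecast of 55.0 kcal/mol for the barrier in electronic energy above the minimum at the reactant end of the path at B3LYP-D3(BJ)/def2-SVP in the gas phase was 12.2 kcal/mol too low. And the position of the top? The blind forecast that the transition state would be late does not hold: judged by how far the bond changes have come, the transition state is central.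

What is there to watch beyond the top? Watch O5 and its distance to C4, the contact that closes the small ring. Near the product end, at 98% of the stretch of the path in which the bonds change the electronic energy at B3LYP-D3(BJ)/def2-SVP in the gas phase is 46.0 kcal/mol above the minimum at the reactant end of the path, with C1-O3 at 1.40 Å (bond order 0.93), C4-O5 at 1.71 Å (0.74), C4-O3 at 2.47 Å (0.05).

Do the bonds change one after the other? For the two bonds at C4, along the path C4-O5 lags behind C4-O3. Regarding the two bonds of O3, the blind forecast that C4-O3 would change before C1-O3 along the path has the numbers leaning in its favour: they put C4-O3 ahead, though not by enough on every measure for a firm call. That leaves the shape of the path. The forecast that the path would run in two stages does not hold: the path has a single stage.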